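In `C[CH:9](C)[N:2]=[C:3]=O>>C[C:9](C)=[N:2][CH:3]=O`, C3-H9 forms and C9-H9 breaks. In this step, as in every member of its class, a carbon-hydrogen bond forms, a carbon-hydrogen bond breaks, a carbon-nitrogen single bond becomes a double bond and a carbon-nitrogen double bond becomes a single bond; the members are steps that start from one molecule, all from two public data sets and recomputed here. For the class it counts which bonds change and which of them share an atom, nothing else in the molecule; no member has more than 8 non-hydrogen atoms. The reactant, `C[CH:9](C)[N:2]=[C:3]=O`, is isopropyl isocyanate, and reactant and product are isomers, each with six non-hydrogen atoms. C9 is the central carbon of the isopropyl group: it carries two methyl groups, the hydrogen H9 and the nitrogen N2. N2 has two neighbours, C9 and C3, with a single bond to C9 and a double bond to C3. C3 is the central carbon of the isocyanate group, with double bonds to N2 and to the oxygen, and it carries no hydrogen. H9 is the only hydrogen on C9. In the same step, C9-N2 rises to a double bond and N2-C3 drops to a single bond. At the saddle point the reacting atoms C9, N2, C3 and H9 form a ring of four atoms. In the product, `C[C:9](C)=[N:2][CH:3]=O`, C3-H9 is the new bond: C3 is a formyl carbon bearing the former H9 and the oxygen, and C9 is an imine carbon bearing two methyl groups. In this class one molecule passes through the saddle point; level, geometries and harmonic frequencies: B3LYP-D3(BJ)/def2-SVP, gas phase; both barriers count from the minimum at the reactant end of the path. No vibration is ever at rest; what all of them keep at absolute zero is the zero-point energy, and its change enters the barrier. The electronic barrier of this step, 78.2 kcal/mol, becomes 73.7 kcal/mol with zero-point energy: the correction amounts to -4.5 kcal/mol. Over 46 counted steps of the class: a median correction of -3.9 kcal/mol, -4.9 kcal/mol to -3.4 kcal/mol for four in five; this step's correction lies inside that range. With 3.9 kcal/mol taken off, the electronic barrier met the barrier with zero-point energy within 1.0 kcal/mol in at least four of five counted steps; the same serves for a further step of the class. Tried on this step: 78.2 kcal/mol with 3.9 kcal/mol taken off comes to 74.3 kcal/mol; the calculation gives 73.7 kcal/mol: 0.6 kcal/mol off, inside the margin.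

How often such an estimate holds was counted on some computed cases of the class; for further cases it may hold less often.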